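`Nc1[cH:1][cH:7][c:4](O)[nH:3]1`

Student: What does a hydroxy group on C4 do to the barrier of this hydrogen shift?

Start with the drawn structures. The first reaction is `Nc1[cH:1][cH:7][c:4](O)[nH:3]1>>NC1=[C-:1][CH2:7][C+:4](O)[NH:3]1`, the second `Nc1[cH:1][cH:7][cH:4][nH:3]1>>NC1=[C-:1][CH2:7][CH+:4][NH:3]1`. In both, H1 leaves C1 and moves to the neighbouring ring carbon C7: C1-H1 breaks and C7-H1 forms. C1, C7 and H1 make up a ring of three atoms at the transition state. The product is drawn with a negative formal charge on C1 and a positive one on C4. C4 is bonded to C7 and to the ring nitrogen N3. The one position that varies is C4, which bears a hydroxy group in `Nc1[cH:1][cH:7][c:4](O)[nH:3]1` and a hydrogen in `Nc1[cH:1][cH:7][cH:4][nH:3]1`. The changed group therefore stands next to the carbon that receives H1, and on the carbon that is drawn cationic in the product.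

From the structures alone, the forecaster reasoned that the transition state should already carry the separated charges of the product. It reasoned that an oxygen lone pair on the cationic carbon would share the positive charge with the nitrogen. The reactant was expected to profit little from the hydroxy group. The forecaster concluded that the hydroxy member should have the lower barrier, and that the gap would be limited because the nitrogen should already take up positive charge in both members.

Now the energies, and the convention for them: barriers are counted from the minimum at the reactant end of the path; unless something else is named they are given in electronic energy, in the gas phase, at ωB97M-V/def2-TZVP//B3LYP-D3(BJ)/def2-SVP. At this level, the barrier of the hydroxy member lies 1.7 kcal/mol below that of the hydrogen member. On the direction: the forecast that the hydroxy member would have the lower barrier holds: the barrier for the hydroxy member, 78.9 kcal/mol, is lower than that for the hydrogen member, 80.6 kcal/mol. On the size: the forecast of 4.0 kcal/mol for the gap by which the hydroxy member would lie below the other came out 2.3 kcal/mol too large.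

Next, the two transition states. The calculation finds that the transition state is late in both members. For the bond that breaks, the geometries give that C1-H1 at the transition state of the hydrogen member, 1.53 Å, is longer than that bond at the transition state of the hydroxy member, 1.42 Å. The bond that forms shows a C7-H1 distance of 1.21 Å at the transition state of the hydroxy member and a C7-H1 distance of 1.18 Å at the transition state of the hydrogen member.

For the charges, by bond order is meant the Wiberg bond order in the IAO basis, by charge the IAO charge, at B3LYP-D3(BJ)/def2-SVP. C7 is the neighbour of C4, and here the calculation gives that the charge on C7 at the transition state of the hydroxy member, -0.31 e, is more negative than that at the transition state of the hydrogen member, -0.25 e. For the migrating hydrogen, the charge on H1 at the transition state of the hydrogen member, 0.26 e, and that at the transition state of the hydroxy member, 0.26 e, are about the same. At the other end of the path, this level gives that the reaction energy in electronic energy between the minima at the two ends of the path at ωB97M-V/def2-TZVP//B3LYP-D3(BJ)/def2-SVP in the gas phase for the hydrogen member, 73.8 kcal/mol, is higher than that for the hydroxy member, 64.9 kcal/mol.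

What comes with the lower barrier in this pair?

In this pair the lower barrier at ωB97M-V/def2-TZVP goes with the lower reaction energy between the minima at the two ends of the path.

In this pair the lower barrier goes with the shorter C1-H1 distance at the transition state.

In this pair the lower barrier goes with the more negative charge on C7 at the transition state.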